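`C=C[N:6]=[N+:5]=[N-:4].CC[C:7](C)=[CH2:1]`

Let us take one position today and hold everything else still: the group on N6 of an azide. Five groups are tried there, and here they are in the order we will use: vinyl in `C=CN=[N+]=[N-]`, ethyl in `CCN=[N+]=[N-]`, methyl in `CN=[N+]=[N-]`, methoxymethyl in `COCN=[N+]=[N-]` and allyl in `C=CCN=[N+]=[N-]`. Each of these azides meets the same alkene, `C=C(C)CC`.

What do all five reactions share? Write out one of them, the vinyl member, and keep your eye on the labels: `C=C[N:6]=[N+:5]=[N-:4].CC[C:7](C)=[CH2:1]>>C=C[N:6]1[N:5]=[N:4][CH2:1][C@:7]1(C)CC`. You will find three nitrogens in a row. N6 carries the group, N5 stands in the middle, and N4 is the open end of the chain. On the alkene, C1 is the methylene end, and C7 carries a methyl group and an ethyl group. Be careful here: those two groups on C7 belong to the alkene in every member, and they stay put through the whole series.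

Which bonds change? Two bonds form: N6-C7 and N4-C1. In the same step, N6-N5 drops to a single bond, and C7-C1 drops to a single bond. Now count the atoms of the product as drawn. N6, N5, N4, C1 and C7 make a five-membered ring. The drawn azide carries a formal plus on N5 and a formal minus on N4, and the drawn product carries neither. C7 ends up bonded to N6, to C1 and to its two alkyl groups. All five members are built the same way, and in each of them the reacting atoms form a ring of five atoms at the transition state.

Now, what differs? Look at where the variable group sits relative to those reacting atoms. It is bonded directly to N6, one of the two nitrogens that take a new bond. From N4, the other such nitrogen, it stands two bonds further along the chain. Its first atom is always a carbon, and that gives you the first way to sort the members. In the vinyl member, the carbon on N6 belongs to a double bond. In the other four, the carbon on N6 is saturated.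

You can sort those four again by what stands behind that carbon. The methyl group ends right there. The ethyl group continues to one further carbon, and that carbon is saturated. The allyl group continues to a carbon of a double bond, with one saturated carbon between N6 and that double bond. The methoxymethyl group continues to an oxygen. Notice also that two of the five groups hold a double bond, vinyl and allyl, and that one of the five holds an atom other than carbon and hydrogen.

That leaves us with open questions. How high is the barrier for each member? Does the group on N6 move it? And which other quantity changes from one member to the next? Let us take them one at a time, beginning with the climb to the saddle point.

You need one convention in hand: what follows is electronic energy at ωB97M-V/def2-TZVP on geometries from B3LYP-D3(BJ)/def2-SVP in the gas phase wherever nothing else is named, with each barrier counted from the separated molecules. The five members line up in rising order of the barrier in electronic energy above the separated molecules at ωB97M-V/def2-TZVP//B3LYP-D3(BJ)/def2-SVP in the gas phase: the vinyl member, 20.6 kcal/mol, and the methoxymethyl member, 20.8 kcal/mol, and the allyl member, 20.9 kcal/mol, and the ethyl member, 20.9 kcal/mol, and the methyl member, 20.9 kcal/mol, about the same. Across the series, the calculation has a range of 0.3 kcal/mol between the lowest and the highest value of the barrier in electronic energy above the separated molecules at ωB97M-V/def2-TZVP//B3LYP-D3(BJ)/def2-SVP in the gas phase in the series.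

Next question: what does the whole step come to in energy, from the separate molecules to the ring? For the group with its double bond on N6, the calculation has a reaction energy for the vinyl member of -32.5 kcal/mol in electronic energy between the separate, relaxed molecules of the two sides at ωB97M-V/def2-TZVP//B3LYP-D3(BJ)/def2-SVP in the gas phase. The two plain saturated chains come next, starting from a reaction energy for the ethyl member of -30.8 kcal/mol in electronic energy between the separate, relaxed molecules of the two sides at ωB97M-V/def2-TZVP//B3LYP-D3(BJ)/def2-SVP in the gas phase. Beside it stands a reaction energy for the methyl member of -31.3 kcal/mol in electronic energy between the separate, relaxed molecules of the two sides at ωB97M-V/def2-TZVP//B3LYP-D3(BJ)/def2-SVP in the gas phase. With oxygen in the group, you get a reaction energy for the methoxymethyl member of -32.2 kcal/mol in electronic energy between the separate, relaxed molecules of the two sides at ωB97M-V/def2-TZVP//B3LYP-D3(BJ)/def2-SVP in the gas phase. The group with one saturated carbon before its double bond has a reaction energy for the allyl member of -31.3 kcal/mol in electronic energy between the separate, relaxed molecules of the two sides at ωB97M-V/def2-TZVP//B3LYP-D3(BJ)/def2-SVP in the gas phase.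

Now go back to the saddle point itself and ask about its geometry. The charges are IAO charges and the bond orders are of Wiberg's kind, in the IAO basis, at B3LYP-D3(BJ)/def2-SVP. How far along the path does the saddle point stand? The transition state is early in all five members. And how long is each of the two new bonds there? For the group with its double bond on N6, N4-C1 at the transition state of the vinyl member, 2.10 Å, is shorter than N6-C7, 2.23 Å. Among the plain saturated chains, N4-C1 at the transition state of the ethyl member, 2.12 Å, is shorter than N6-C7, 2.20 Å, and N6-C7 at the transition state of the methyl member, 2.20 Å, is longer than N4-C1, 2.13 Å. With oxygen in the group, N6-C7 at the transition state of the methoxymethyl member, 2.23 Å, is longer than N4-C1, 2.13 Å. The remaining group gives a clause of the same form: N6-C7 at the transition state of the allyl member, 2.20 Å, is longer than N4-C1, 2.12 Å.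

One more quantity, and this time look at a single atom. N6 is where the group is attached, so what charge does that nitrogen carry at the saddle point in each member? The optimised structures have N6 with a charge of -0.20 e at the transition state of the vinyl member, N6 with a charge of -0.23 e at the transition state of the ethyl member and N6 with a charge of -0.22 e at the transition state of the methyl member. The two remaining groups give N6 with a charge of -0.25 e at the transition state of the methoxymethyl member and N6 with a charge of -0.23 e at the transition state of the allyl member.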